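`CN(C)C(=O)[CH:6]=[N+:9]=[N-:3].C[C:5]([N+](=O)[O-])=[CH2:2]`

The diazo carbon C6 of `CN(C)C(=O)[CH:6]=[N+:9]=[N-:3]` bears a single hydrogen and a dimethylamide group, attached through the carbonyl carbon of the amide. Next to C6 stands N9, the central nitrogen of the diazo group, with a formal positive charge, and N3, the terminal nitrogen, carries a formal negative charge. In the alkene `[CH2:2]=[C:5](C)[N+](=O)[O-]`, C5 bears a methyl group and a nitro group, attached through the nitro nitrogen. Its partner in the double bond, C2, is a methylene end with two hydrogens and no other group. With labels on the reacting atoms, the two reactants read `CN(C)C(=O)[CH:6]=[N+:9]=[N-:3]` and `C[C:5]([N+](=O)[O-])=[CH2:2]`.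

The reaction joins the alkene to both ends of the chain of C6, N9 and N3. C6-C5 forms between the diazo carbon and the alkene carbon that bears the methyl and nitro groups, and N3-C2 forms between the terminal nitrogen and the methylene end. C6-N9 drops to a single bond, and C5-C2 drops to a single bond.

The product is `CN(C)C(=O)[C@@H:6]1[N:9]=[N:3][CH2:2][C@:5]1(C)[N+](=O)[O-]`, a five-membered ring of three carbons and two adjacent nitrogens. Going round the ring, the atoms run C6, N9, N3, C2, C5 and back to C6. N9 and N3 share the one double bond of the ring and carry no formal charge. The dimethylamide group stays on C6, which keeps its hydrogen and is now a ring carbon. The methyl and nitro groups both stay on C5, and C2 is a ring methylene between N3 and C5. C6 and C5 are neighbours in the ring, so the dimethylamide and nitro groups end up on adjacent ring carbons. Both of these carbons are stereocentres in the product as drawn.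

55 reactions that we have computed ourselves make up a card of this reaction's class: each, as drawn, a 1,3-dipolar cycloaddition of a diazo compound to an alkene, each with a path that joins its two ends; all of them are computed here along the path that bonds the substituted carbon of the alkene to the carbon end of the dipole, pair a diazo compound with a 1,1-disubstituted alkene, and vary in the group on the diazo carbon and in the second group on the carbon that bears a methyl group. Energies are electronic energies at ωB97M-V/def2-TZVP//B3LYP-D3(BJ)/def2-SVP in the gas phase; a barrier counts from the separated molecules. The card's barriers have a median of 18.8 kcal/mol; eight of ten lie between 13.5 kcal/mol and 24.3 kcal/mol. The card's test on itself: each member is left out in turn and given the median of the others; the mean absolute error is 3.3 kcal/mol, and 47% of the estimates lie within two kcal/mol. For this reaction the estimate, the median of the other members, is 19.0 kcal/mol. Calculated, the barrier is 17.9 kcal/mol. That lies inside the span of the card's middle eight tenths. At 1.1 kcal/mol too high, the estimate's miss is smaller than the card's mean error of 3.3 kcal/mol. At the saddle point, for C6-C5 eight of ten of the card's reactions have 2.23 Å to 2.31 Å, the card estimates 2.27 Å, and the calculation gives 2.27 Å; for N3-C2 eight of ten of the card's reactions have 2.04 Å to 2.27 Å, the card estimates 2.13 Å, and the calculation gives 2.08 Å. The saddle point is early, judged by how far the bond changes have come.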